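Take the five-membered ring of `[CH:2]1=[C:8](C2CCCC2)[CH2:1]O[CH2:7]1`: it holds an oxygen, the two saturated carbons C1 and C7 on either side of that oxygen, and the two alkene carbons C8 and C2. The cyclopentyl group sits on C8, which is directly bonded to C1. C1 carries H1, and C7, bonded to C2, carries H7. The whole change as drawn is `C1CCC([C:8]2=[CH:2][CH2:7]O[CH2:1]2)C1>>C1CCC([c:8]2[cH:2][cH:7]o[cH:1]2)C1.[H][H]`. Both hydrogens leave as one molecule: H1-H7 forms, while C1-H1 and C7-H7 break. In the ring, C1-C8 and C2-C7 each rise to a double bond and C8-C2 drops to a single bond. The oxygen and the cyclopentyl group stay attached.

The step drawn here, read from left to right, is a loss of dihydrogen from a five-membered ring (a 1,4-elimination across the ring).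

Looking only at the structures, the forecaster reasoned that two strong carbon-hydrogen bonds were traded for one hydrogen-hydrogen bond and a modest gain from the new aromatic ring. It expected the reaction to be uphill for that reason. The forecaster judged that the cyclopentyl group should have very little effect on either energy. The forecaster reasoned that several bonds had to reorganise through a tight transition state with a lot of bond stretching. It expected the uphill energy balance to add to that cost.

The level is ωB97M-V/def2-TZVP//B3LYP-D3(BJ)/def2-SVP in the gas phase and the energies are given in electronic energy, unless something else is named; a barrier is counted from the reactant at its lowest located minimum. For the balance of the step, the calculation gives a 14.8 kcal/mol reaction energy in electronic energy between the separate, relaxed molecules of the two sides at ωB97M-V/def2-TZVP//B3LYP-D3(BJ)/def2-SVP in the gas phase. On that balance, the blind forecast of 14.0 kcal/mol for the reaction energy in electronic energy between the separate, relaxed molecules of the two sides at ωB97M-V/def2-TZVP//B3LYP-D3(BJ)/def2-SVP in the gas phase came out 0.8 kcal/mol too low, which counts as a hit.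

Now for the climb itself, which comes to a barrier of 54.4 kcal/mol in electronic energy above the reactant at its lowest located minimum at ωB97M-V/def2-TZVP//B3LYP-D3(BJ)/def2-SVP in the gas phase. The blind forecast of 57.0 kcal/mol for the barrier in electronic energy above the reactant at its lowest located minimum at ωB97M-V/def2-TZVP//B3LYP-D3(BJ)/def2-SVP in the gas phase came out 2.6 kcal/mol too high.

That figure belongs to one method, and the same saddle point can be quoted with others. Hold the structures fixed and swap the method. On the geometries optimised at B3LYP-D3(BJ)/def2-SVP, the saddle point's and those of the minima on both sides, the barrier in electronic energy above the reactant at its lowest located minimum in the gas phase comes to 51.5 kcal/mol at B3LYP-D3(BJ)/def2-SVP, 54.7 kcal/mol at B3LYP-D3(BJ)/6-31G(d), 56.1 kcal/mol at M06-2X/6-311+G(d,p), 56.1 kcal/mol at ωB97X-D/6-311+G(d,p) and 54.4 kcal/mol at ωB97M-V/def2-TZVP. Each method can also be set beside the one that made the geometries, which gives three shifts. In electronic energy in the gas phase, the change from B3LYP-D3(BJ)/def2-SVP to B3LYP-D3(BJ)/6-31G(d)//B3LYP-D3(BJ)/def2-SVP raises the barrier, counted from the reactant at its lowest located minimum, by 3.2 kcal/mol. Next, in electronic energy in the gas phase, the change from B3LYP-D3(BJ)/def2-SVP to M06-2X/6-311+G(d,p)//B3LYP-D3(BJ)/def2-SVP raises the barrier, counted from the reactant at its lowest located minimum, by 4.5 kcal/mol. Then, in electronic energy in the gas phase, the change from B3LYP-D3(BJ)/def2-SVP to ωB97X-D/6-311+G(d,p)//B3LYP-D3(BJ)/def2-SVP raises the barrier, counted from the reactant at its lowest located minimum, by 4.6 kcal/mol.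

Last come four solvent models. Going from the gas phase to a conductor-like polarizable continuum model of acetonitrile at B3LYP-D3(BJ)/def2-SVP, in electronic energy, moves the barrier, counted from the reactant at its lowest located minimum, by 0.1 kcal/mol, which counts as about the same. Next, going from the gas phase to the SMD (solvation model based on density) continuum model of acetonitrile at B3LYP-D3(BJ)/def2-SVP, in electronic energy, moves the barrier, counted from the reactant at its lowest located minimum, by 0.1 kcal/mol, which counts as about the same. The other solvent gets the same two treatments. Going from the gas phase to a conductor-like polarizable continuum model of toluene at B3LYP-D3(BJ)/def2-SVP, in electronic energy, moves the barrier, counted from the reactant at its lowest located minimum, by 0.1 kcal/mol, which counts as about the same. Then, going from the gas phase to the SMD (solvation model based on density) continuum model of toluene at B3LYP-D3(BJ)/def2-SVP, in electronic energy, moves the barrier, counted from the reactant at its lowest located minimum, by 0.2 kcal/mol, which counts as about the same.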